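`Fc1cc(F)cc(/[CH:3]=[S+:7]/[O-:5])c1.FC(F)(F)[C:8]#[CH:9]`

Notes to self, going by the structures as drawn. C3 carries one hydrogen and an aryl ring, a phenyl with two fluorines, both meta to C3. C3 is double-bonded to S7, and S7 carries O5. The drawing puts a formal plus on S7 and a formal minus on O5, and the aryl ring stands trans to O5 across the carbon-sulfur double bond. That molecule is `Fc1cc(F)cc(/[CH:3]=[S+:7]/[O-:5])c1`, neutral overall, and its reacting unit is the chain C3, S7, O5.

The partner is `FC(F)(F)[C:8]#[CH:9]`, a terminal alkyne. C8 bears the trifluoromethyl group, C9 bears the hydrogen, and a triple bond joins the two carbons. Each end of that triple bond has one substituent and no more.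

The whole step as drawn is `Fc1cc(F)cc(/[CH:3]=[S+:7]/[O-:5])c1.FC(F)(F)[C:8]#[CH:9]>>Fc1cc(F)cc([C@H:3]2[S:7][O:5][CH:9]=[C:8]2C(F)(F)F)c1`. The two ends of the chain add across the triple bond: C3-C8 forms and O5-C9 forms, in the same step. C3-S7 drops to a single bond, and C8-C9 drops to a double bond.

The product is `Fc1cc(F)cc([C@H:3]2[S:7][O:5][CH:9]=[C:8]2C(F)(F)F)c1`, a five-membered ring with one sulfur, one oxygen and three carbons. Going round, the ring runs C3, S7, O5, C9, C8 and back to C3, and the formal charges are gone. Now for where the groups end up. The aryl ring stays on C3, still with its two meta fluorines, and C3 is now a ring carbon with its hydrogen, drawn as a stereocentre, flanked by S7 and C8. The trifluoromethyl group stays on C8, which is one end of the ring's double bond and the neighbour of the aryl-bearing carbon. C9, the other end of that double bond, keeps its hydrogen and is attached to O5.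

A card of this reaction's class is counted over 49 reactions that we have computed ourselves, each with a path that joins its two ends; each is, as drawn, a 1,3-dipolar cycloaddition of a sulfine (a thiocarbonyl oxide) to an alkyne; all of them are computed here along the path that bonds the substituted carbon of the alkyne to the carbon end of the dipole, and vary in the group trans to the oxygen on the thiocarbonyl S-oxide's hydrogen-bearing carbon and in the group on the triple bond; the same holds of this reaction, which is not one of them. At ωB97M-V/def2-TZVP//B3LYP-D3(BJ)/def2-SVP in the gas phase, all energies are electronic; a barrier counts from the separated molecules. Eight of ten barriers of the card lie between 14.8 kcal/mol and 23.4 kcal/mol; the median, 16.8 kcal/mol, is the estimate for this reaction. As an estimate for a member left out, the median of the others has a mean absolute error of 2.6 kcal/mol; for 53% of the members it lies within two kcal/mol. For this reaction the calculation gives a barrier of 14.9 kcal/mol. That lies at the lower edge of the span of the card's middle eight tenths. The estimate came out 1.9 kcal/mol too high, a miss smaller than the card's mean error of 2.6 kcal/mol. At the saddle point, C3-C8 measures 2.29 Å to 2.43 Å in eight of ten of the card's reactions; the estimate, their median, is 2.35 Å, the calculated length 2.33 Å, 0.02 Å apart; O5-C9 measures 1.92 Å to 2.09 Å in eight of ten of the card's reactions; the estimate, their median, is 2.02 Å, the calculated length 2.03 Å, 0.01 Å apart. Of the two forming bonds, estimate and calculation have the same one as the longer: C3-C8. Judged by how far the bond changes have come, the transition state is early.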